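I read the groups off the drawing: `COC(=O)[C:1]1=[C:6](F)[C:9](=[O:3])[C:2](=[O:4])[O:10]1>>COC(=O)[C:1]([C:6](F)=[C:9]=[O:3])=[O:10].[C-:2]#[O+:4]`. C2 carries the carbonyl oxygen O4. C2 sits between O10 and C9. C9 carries its own carbonyl oxygen, O3. C6 holds the fluorine. C1 holds the ester group and is bonded to O10. Two bonds break: O10-C2 and C2-C9. C2 leaves with O4. O10-C1 rises to a double bond, C9-C6 rises to a double bond, C2-O4 rises to a triple bond, and C6-C1 drops to a single bond.

The step drawn here, read from left to right, is a loss of carbon monoxide from a furan-2,3-dione to an alpha-oxoketene.

The next question is how high the climb is. The forecaster reasoned that the neighbouring carbonyls at C9 and C2 are an unfavourable pairing. It expected relief from that pairing to help the fragmentation. The forecaster pictured the electrons of the breaking carbon-oxygen bond flowing into the C6-C1 double bond. It thought the ester group and the fluorine would stabilise negative character along the chain. The forecaster concluded that the extrusion should be comparatively easy for a ring fragmentation.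

The forecaster also weighed where the step ends. It thought the stability of carbon monoxide would pull the step forward. It reasoned that turning a ketone and a lactone carbonyl into a ketene and free carbon monoxide would cost bond energy. It judged that fluorine on a ketene carbon would bring no special stabilisation. The forecaster concluded that the step should be uphill in electronic energy.

Now I need an energy. The level is ωB97M-V/def2-TZVP//B3LYP-D3(BJ)/def2-SVP in the gas phase and the energies are given in electronic energy, unless something else is named; a barrier is counted from the reactant at its lowest located minimum. The calculation gives a 31.1 kcal/mol barrier in electronic energy above the reactant at its lowest located minimum at ωB97M-V/def2-TZVP//B3LYP-D3(BJ)/def2-SVP in the gas phase. The blind forecast of 31.0 kcal/mol for the barrier in electronic energy above the reactant at its lowest located minimum at ωB97M-V/def2-TZVP//B3LYP-D3(BJ)/def2-SVP in the gas phase lies 0.1 kcal/mol under the calculated value and counts as a hit.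

I go through the kinds of energy one at a time. The zero-point correction comes next, and it leaves a 28.0 kcal/mol barrier in electronic energy with zero-point energy above the reactant at its lowest located minimum at ωB97M-V/def2-TZVP//B3LYP-D3(BJ)/def2-SVP in the gas phase. The enthalpy of activation is the enthalpy difference between the saddle point and the reactant, with zero-point and thermal energy on top of the electronic energy. I write down a 28.9 kcal/mol barrier in enthalpy above the reactant at its lowest located minimum at ωB97M-V/def2-TZVP//B3LYP-D3(BJ)/def2-SVP in the gas phase. Free energy is my next stop, where I find a 25.9 kcal/mol barrier in free energy (harmonic, 1 atm) above the reactant at its lowest located minimum at ωB97M-V/def2-TZVP//B3LYP-D3(BJ)/def2-SVP in the gas phase. Treating the low modes separately turns this into a 26.7 kcal/mol barrier in free energy (low modes after Grimme, 1 atm) above the reactant at its lowest located minimum at ωB97M-V/def2-TZVP//B3LYP-D3(BJ)/def2-SVP in the gas phase. The standard state comes last, and I get a 25.9 kcal/mol barrier in free energy (harmonic, 1 M) above the reactant at its lowest located minimum at ωB97M-V/def2-TZVP//B3LYP-D3(BJ)/def2-SVP in the gas phase and a 26.7 kcal/mol barrier in free energy (low modes after Grimme, 1 M) above the reactant at its lowest located minimum at ωB97M-V/def2-TZVP//B3LYP-D3(BJ)/def2-SVP in the gas phase.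

From where do I count? The minimum at the reactant end of the path is a starting point of its own. That zero gives a 31.1 kcal/mol barrier in electronic energy above the minimum at the reactant end of the path at ωB97M-V/def2-TZVP//B3LYP-D3(BJ)/def2-SVP in the gas phase.

Now I follow the step to where it leads. I get a reaction energy in electronic energy between the minima at the two ends of the path at ωB97M-V/def2-TZVP//B3LYP-D3(BJ)/def2-SVP in the gas phase that comes to 20.2 kcal/mol. I also note a reaction energy in electronic energy between the minima at the two ends of the path at B3LYP-D3(BJ)/def2-SVP in the gas phase that comes to 26.6 kcal/mol. The calculation gives a reaction energy in electronic energy between the separate, relaxed molecules of the two sides at ωB97M-V/def2-TZVP//B3LYP-D3(BJ)/def2-SVP in the gas phase that comes to 16.2 kcal/mol. The blind forecast of 8.0 kcal/mol for the reaction energy in electronic energy between the separate, relaxed molecules of the two sides at ωB97M-V/def2-TZVP//B3LYP-D3(BJ)/def2-SVP in the gas phase lies 8.2 kcal/mol under the calculated value.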